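Start with what the drawing shows. The reactant `O[C@@:9]12C[O:6][C@@H:8]1C2` is a small bicycle: a four-membered ring that contains O6 and a three-membered ring made of carbon atoms alone. The two rings share one bond, C9-C8. C9 carries the hydroxyl group and has no hydrogen of its own. C8 carries H8 and is bonded to the ring oxygen O6. With labels the step is written `O[C@@:9]12C[O:6][C@@H:8]1C2>>O[C@@H:9]1C[O+:6]=[C-:8]C1`.

Three changes can be read off directly. C9-C8 breaks, C8-H8 breaks, and C9-H8 forms. Once the shared bond is gone, the atoms that are left make up a single five-membered ring with O6 in it. In the product `O[C@H:9]1C[C-:8]=[O+:6]C1` C8 has only two neighbours, and it is drawn with a negative formal charge beside a positively charged O6.

From the structures alone a forecaster made four calls. The forecaster reasoned that the bond shared by both small rings is the weakest in the molecule and would stretch ahead of everything else. It expected H8 to start moving only once that bond was largely gone, since C8 should have to become electron-deficient before giving up its hydrogen. The forecaster concluded that the path would run in two stages through a single transition state, with the cleavage leading and the hydrogen shift following. The forecaster argued that a product with a divalent carbon should be costly to reach, so the transition state would be late. For the height of the barrier the forecaster reasoned that the price would be that of cleaving a weakened carbon-carbon bond and shifting a hydrogen in the same step.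

Now the path itself, from the reactant end. Two conventions are needed for that. For the energies, barriers are counted from the minimum at the reactant end of the path; unless something else is named they are given in electronic energy, in the gas phase, at B3LYP-D3(BJ)/def2-SVP. For the bonds, the bond orders are of Wiberg's kind, in the IAO basis and the charges are IAO charges.

The place to look at the start is the triangle of C9, C8 and H8, where all the making and breaking goes on. In the calculation, at 1% of the stretch of the path in which the bonds change the electronic energy at B3LYP-D3(BJ)/def2-SVP in the gas phase is 17.4 kcal/mol above the minimum at the reactant end of the path, with C9-H8 at 2.42 Å (bond order 0.00), C8-H8 at 1.11 Å (0.94), C9-C8 at 1.78 Å (0.77).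

Where does the top of the climb lie? According to the computed path, the transition state lies at 53% of the stretch of the path in which the bonds change. The climb up to it comes out as a 56.1 kcal/mol barrier in electronic energy above the minimum at the reactant end of the path at B3LYP-D3(BJ)/def2-SVP in the gas phase. A single-point energy on the same geometry gives a 55.6 kcal/mol barrier in electronic energy above the minimum at the reactant end of the path at ωB97M-V/def2-TZVP//B3LYP-D3(BJ)/def2-SVP in the gas phase. On the height, then: the blind forecast of 45.0 kcal/mol for the barrier in electronic energy above the minimum at the reactant end of the path at B3LYP-D3(BJ)/def2-SVP in the gas phase came out 11.1 kcal/mol too low.

Beyond the top, the thing to watch is which carbon now has H8, and what remains between the two carbons. The calculation finds that at 74% of the stretch of the path in which the bonds change the electronic energy at B3LYP-D3(BJ)/def2-SVP in the gas phase is 48.3 kcal/mol above the minimum at the reactant end of the path, with C9-H8 at 1.15 Å (bond order 0.77), C8-H8 at 1.74 Å (0.13), C9-C8 at 2.00 Å (0.17).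

How do the three changes sit relative to each other along the way? The computed bond orders say that C9-C8 reaches half of its change at 49% of the stretch of the path in which the bonds change, and C8-H8 reaches half of its change at 53% of that stretch. For the new bond to hydrogen, C9-H8 reaches half of its change at 55% of that stretch.

As for the sequence, the blind forecast that C9-C8 would change before C9-H8 along the path has the numbers leaning in its favour: they put C9-C8 ahead, though not by enough on every measure for a firm call. The forecast that the path would run in two stages does not hold: along the path the bonds change in one stage. Regarding the position of the saddle point, the forecast that the transition state would be late does not hold: judged by how far the bond changes have come, the transition state is central.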